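Bonds to make and break in `C[C:8]#[N+:4][CH-:7]/[C:2](C)=[C:5](/c1cccc(C#N)c1)[CH3:9]>>C/[CH:8]=[N:4]/[CH:7]=[C:2](/C)[C:5](c1cccc(C#N)c1)=[CH2:9]`: H9-C8 has to form, H9-C9 has to break. The step drawn here, read from left to right, is a [1,6] shift of hydrogen from a methyl group, cis to the dipole on the far carbon of the vinyl group, to the nitrile carbon of a C-vinyl nitrile ylide, giving a 2-azatriene.

Start with the reactant. C8 carries a methyl group and is triple-bonded to N4, which bears the formal plus charge. N4 is singly bonded to C7, a carbon with one hydrogen and the formal minus charge. C7 is attached to C2, which holds a methyl group and is double-bonded to C5. C5 carries C9 and an aryl group, a phenyl ring with a cyano group meta to C5. C9 is a methyl carbon, and H9 is one of its three hydrogens.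

Now the reacting atoms. H9 passes from C9 to C8, across a chain of six atoms: C9, C5, C2, C7, N4, C8. At the receiving end, C8 holds the former H9 and its methyl group, and the triple bond to N4 is drawn double in the product. At the giving side, C9 is left as a methylene end with two hydrogens. In the product N4 and C7 carry no formal charge. C9-C5 rises to a double bond. C5-C2 drops to a single bond. C2-C7 rises to a double bond.

Every barrier here is an electronic energy at B3LYP-D3(BJ)/def2-SVP; barriers are heights above the reactant at its lowest located minimum; a solvent model enters by single points alone, on the geometries optimised in the gas phase. The barrier of this step is 11.5 kcal/mol in the gas phase, 12.3 kcal/mol in a conductor-like polarizable continuum model of acetonitrile, and the shift is +0.8 kcal/mol. Looking at all 166 counted steps of this class, the shifts centre on a median of +1.2 kcal/mol, with eight of ten inside +0.8 kcal/mol to +1.5 kcal/mol; this step belongs to those counted and lies at the lower edge of that span. With a further step of the class in view, add 1.2 kcal/mol to its barrier in the gas phase to estimate the one in the conductor-like model of acetonitrile, plus or minus 0.4 kcal/mol, the farthest that the span runs from its median; the margin tells how well the one medium's barrier can stand in for the other's, nothing on the continuum model's accuracy. Worked through for this step, 11.5 kcal/mol plus 1.2 kcal/mol equals 12.7 kcal/mol, while the conductor-like model of acetonitrile gives 12.3 kcal/mol; the two lie 0.4 kcal/mol apart, inside the margin; with nothing added the gap would be 0.8 kcal/mol.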